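Let us put on the board what the forecaster could see: the two drawn structures, the list of bonds that change, and the question. It saw no geometry, no energy and no bond order. The reactant is `[CH2:3]1[N:11]=[CH:7][C:4](=[NH:2])[CH:5]=[N:10]1`, the product is `[NH2:2][c:4]1[cH:7][n:11][cH:3][n:10][cH:5]1`.

We read the drawing ourselves. C3 is a ring carbon that carries H3 and sits between the two ring nitrogens N11 and N10. C4 sits on the opposite side of the ring, bonded to C7 and C5, and it carries the exocyclic nitrogen N2 by a double bond. Between the two pictures C3-H3 breaks and N2-H3 forms. The reacting atoms make a ring of six at the transition state.

Now the forecast. The forecaster pictured H3 shared between C3 and N2 in a six-membered array, and it reasoned that the ring double bonds would shift along with it. The forecaster thought that no electronic prohibition would add to the barrier. It reasoned that the two nitrogens next to C3 should make the bond to H3 easier to break, and that N2 should take the hydrogen readily. The forecaster expected some cost for bringing C3 and N2 within reach of H3. The forecaster assumed that the stabilisation of the product ring would be felt at the transition state, so the cost should be offset in part. The barrier was expected to lie below that of an unactivated hydrogen shift. For the geometry, the forecaster argued that hydrogen transfers of this cyclic kind should place the hydrogen between its two partners. It expected a stretched bond to carbon and a somewhat shorter contact to nitrogen, and it guessed a central transition state.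

Then the calculation, geometry first. For reference we have C3-H3 measuring 1.10 Å in the reactant as the data set optimised it, and N2-H3 measuring 1.02 Å in the product as the data set optimised it. The saddle point shows C3-H3 at 1.60 Å and N2-H3 at 1.32 Å at the transition state.

For how far the bonds have changed we need a convention: the bond orders are of Wiberg's kind, in the IAO basis and the charges are IAO charges, at B3LYP-D3(BJ)/def2-SVP on the data set's geometries. At the saddle point the calculation gives C3-H3 with a bond order of 0.39 at the transition state and N2-H3 with a bond order of 0.50. On the share of each: C3-H3 stands at 57% of its change in bond order, and N2-H3 stands at 54% of its change in bond order. On the two side by side: C3-H3 and N2-H3 are about equally far along at the transition state. The exocyclic bond appears as N2-C4 with a bond order of 1.45 at the transition state. Around C3 we find N11-C3 with a bond order of 1.17 and C3-N10 with a bond order of 1.15. On the hydrogen itself the calculation puts a charge of 0.17 e on H3 in the reactant as the data set optimised it and a charge of 0.16 e on H3 at the transition state.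

Now the energies, and their convention: the level is B97-D3/def2-mSVP in the gas phase and the energies are given in electronic energy, unless something else is named; a barrier is counted from the reactant as the data set optimised it. The energies at B97-D3/def2-mSVP are those of the data set of Grambow, Pattanaik and Green; the set checked that the motion of the imaginary mode fits the bonds that change and reports no path followed down from the saddle point; bond orders, charges and any energy named at B3LYP-D3(BJ)/def2-SVP are ours, on the data set's geometries. The data set lists this step in the opposite direction: the side told here as the reactant is the one that it lists as the product, and the barrier told here is counted from the data set's own energies of the saddle point and of that side.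

The calculation gives a barrier in electronic energy at B97-D3/def2-mSVP in the gas phase (above the reactant as the data set optimised it) that comes to 67.9 kcal/mol. Between the two sides it gives a -26.8 kcal/mol reaction energy in electronic energy at B97-D3/def2-mSVP in the gas phase (between the two sides as the data set optimised them). For the way back it gives a reverse barrier of 94.7 kcal/mol in electronic energy at B97-D3/def2-mSVP in the gas phase (above the product as the data set optimised it).

We go through the items one by one. On the position of the saddle point: the blind forecast that the transition state would be central holds: the saddle point is central. On the bond to nitrogen: the blind forecast of 1.32 Å for N2-H3 at the transition state came out exactly right, which counts as a hit. On the bond to carbon: the forecast of 1.40 Å for C3-H3 came out 0.20 Å too short. On the barrier: the blind forecast of 33.0 kcal/mol for the barrier in electronic energy at B97-D3/def2-mSVP in the gas phase (above the reactant as the data set optimised it) came out 34.9 kcal/mol too low.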